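At the reactant end of the path no bond has started to change, and the two partners are an aryl azide, `CSc1ccc([N:8]=[N+:7]=[N-:9])cc1`, with a methylthio group para to the azide, and allene, `C=[C:3]=[CH2:4]`. The azide is a chain of three nitrogens: N8 carries the aryl ring, N7 sits in the middle, and N9 stands at the free end. Allene is three carbons in a row joined by two double bonds; C3 is the central carbon, C4 is one of the two methylene ends, and the other methylene end carries no label. Drawn out, the step reads `CSc1ccc([N:8]=[N+:7]=[N-:9])cc1.C=[C:3]=[CH2:4]>>C=[C:3]1[N:8](c2ccc(SC)cc2)[N:7]=[N:9][CH2:4]1`. The step drawn here, read from left to right, is a 1,3-dipolar cycloaddition of an azide to an alkene.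

In the product a ring of five atoms holds all three nitrogens and two carbons, the aryl ring stays on one ring nitrogen, and the unlabelled methylene end stays outside the ring as a double bond to a ring carbon. Two new bonds close that ring: N8-C3 forms and N9-C4 forms. As drawn, N8-N7 drops to a single bond and C3-C4 drops to a single bond, and N7-N9 is drawn double on both sides. N8-N7 and N7-N9 belong to the azide, C3-C4 to the allene.

Two terms need fixing for the walk along the path. Throughout, the setting, unless another is named: electronic energy, B3LYP-D3(BJ)/def2-SVP, the gas phase, with a barrier measured from the complex of the two partners. By bond order is meant the Wiberg bond order in the IAO basis, by charge the IAO charge. The path has a single stage.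

Where does the transition state lie? The transition state is reached at 37% of the stretch of the path in which the bonds change. Looking at N8 and C3 and at N9 and C4 there, at 37% of the stretch of the path in which the bonds change, the electronic energy at B3LYP-D3(BJ)/def2-SVP in the gas phase is 20.9 kcal/mol above the complex of the two partners, with N8-C3 at 2.19 Å (bond order 0.28), N9-C4 at 2.16 Å (0.35).

How high is the climb to that transition state? The calculation gives a 20.9 kcal/mol barrier in electronic energy above the complex of the two partners at B3LYP-D3(BJ)/def2-SVP in the gas phase. Beside it stands a 25.8 kcal/mol barrier in electronic energy above the complex of the two partners at ωB97M-V/def2-TZVP//B3LYP-D3(BJ)/def2-SVP in the gas phase.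

By bond order, how far have N8-C3 and N9-C4 come at the transition state, taken as a pair? The two forming bonds have made 30% of their change in bond order at the transition state, on average: by that measure (under 40% early, over 60% late) it is early; where it lies on the way, in per cent of the stretch, is another measure.

Toward the close of the stretch, how do N8-C3 and N9-C4 stand? At 96% of the stretch of the path in which the bonds change, the electronic energy at B3LYP-D3(BJ)/def2-SVP in the gas phase is 25.3 kcal/mol below the complex of the two partners, with N8-C3 at 1.54 Å (bond order 0.97), N9-C4 at 1.56 Å (0.96). The point at 96% of that stretch is not the path's end: its energy stands 10.6 kcal/mol above the minimum at the product end of the path. The step has a reaction energy that comes to -35.9 kcal/mol in electronic energy between the minima at the two ends of the path at B3LYP-D3(BJ)/def2-SVP in the gas phase.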